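`c1ccc([C:8]#[N+:5][S-:1])cc1.COCC[C:3]#[CH:4]>>COCC[c:3]1[c:8](-c2ccccc2)[n:5][s:1][cH:4]1`

`c1ccc([C:8]#[N+:5][S-:1])cc1.COC(=O)CC[C:3]#[CH:4]>>COC(=O)CC[c:3]1[c:8](-c2ccccc2)[n:5][s:1][cH:4]1`

The two reactions drawn here belong to one class: read from left to right, each is a 1,3-dipolar cycloaddition of a nitrile sulfide to an alkyne.

Same in both: the nitrile sulfide partner. A phenyl ring sits on C8, C8 is triple-bonded to N5, and N5 is bonded to S1, with the formal plus on N5 and the formal minus on S1. Also the same: the alkyne is terminal, with C3 triple-bonded to C4, a hydrogen on C4 and a methylene on C3.

Two bonds form in each reaction: C8-C3 and S1-C4. No bond breaks as drawn. C8-N5 and C3-C4 are triple bonds in the reactants and ring bonds in the product.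

The one change is the group on that methylene. The methoxymethyl member carries a methoxymethyl group there, a methylene ending in a methyl ether. The (methoxycarbonyl)methyl member carries a (methoxycarbonyl)methyl group, a methylene ending in a methyl ester. Note for later on position: C3 gains a bond, the methylene next to it gains none, and the changed group stands on that methylene, so it is further off from the reacting atoms.

Each member gives a five-membered isothiazole ring. Going round it, the atoms run S1, N5, C8, C3, C4. The phenyl ring stays on C8, C4 keeps its hydrogen, and C3 keeps the chain with the changed group at its end.

Both kinds of energy are computed on one set of geometries, optimised at B3LYP-D3(BJ)/def2-SVP, with the harmonic frequencies from there; the level B3LYP-D3(BJ)/def2-SVP and the gas phase apply to every barrier here; which barrier is the lower is said only for gaps over 1.0 kcal/mol; a barrier means, for both members, the height above the separated molecules; to get the zero-point-corrected energy, the harmonic vibrations' zero-point energy is added to the electronic energy.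

The methoxymethyl member comes to a barrier of 8.6 kcal/mol in electronic energy, the (methoxycarbonyl)methyl member to one of 7.3 kcal/mol: the two lie 1.3 kcal/mol apart, and the (methoxycarbonyl)methyl member has the lower barrier.

In the zero-point-corrected energy the barrier is 9.5 kcal/mol for the methoxymethyl member and 8.1 kcal/mol for the (methoxycarbonyl)methyl member: the (methoxycarbonyl)methyl member has the lower barrier, by 1.4 kcal/mol.

The change from electronic energy to the zero-point-corrected energy moves the methoxymethyl member's barrier by +0.9 kcal/mol and the (methoxycarbonyl)methyl member's by +0.8 kcal/mol; the (methoxycarbonyl)methyl member's barrier less the methoxymethyl member's makes a gap of -1.3 kcal/mol before the change and of -1.4 kcal/mol after, a move of 0.1 kcal/mol.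

For the 343 pairs counted in this class, which 273 reactions make up, the sizes of the moves have these medians: 0.5 kcal/mol for a barrier, 0.1 kcal/mol for a gap; for eight of ten gaps the move is 0.3 kcal/mol or less; of the 116 pairs whose gap is called in electronic energy, the order in the zero-point-corrected energy is the same in 112, the reverse in none and too close to call in 4; this pair is among those counted.

Should a further pair of this class come up, the gap in electronic energy carries over to the zero-point-corrected energy as it is, within 0.3 kcal/mol in eight cases of ten; against a gap's 0.1 kcal/mol, a barrier's own median move is 0.5 kcal/mol: twice as much or more; these numbers are on the change of the kind of energy alone, not on how true the harmonic treatment is.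

This pair's own move of the gap, 0.1 kcal/mol, lies within the 0.3 kcal/mol that covers eight cases of ten; the (methoxycarbonyl)methyl member has the lower barrier in electronic energy and in the zero-point-corrected energy alike: the order holds.

How often such an estimate holds was counted on some computed cases of the class; for further cases it may hold less often.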